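The methoxymethyl member: `[CH:4]#[N+:1][CH2-:8].COC[C:7]#[CH:2]>>COC[C:7]1=[CH:2][CH2:8][N:1]=[CH:4]1`

The tert-butyl member: `[CH:4]#[N+:1][CH2-:8].CC(C)(C)[C:7]#[CH:2]>>CC(C)(C)[C:7]1=[CH:2][CH2:8][N:1]=[CH:4]1`

Read from left to right, both reactions drawn here are of one class: each is a 1,3-dipolar cycloaddition of a nitrile ylide to an alkyne.

One change separates the two drawings: the group on C7, methoxymethyl in the methoxymethyl member, tert-butyl in the tert-butyl member. C7 is an alkyne carbon and takes on a new bond, so the group stands directly on a reacting atom. The methoxymethyl group is joined to C7 through its methylene carbon, the tert-butyl group through its quaternary carbon. The other alkyne carbon is C2, which carries one hydrogen. The nitrile ylide is identical in both: C8 is a methylene carbon drawn with the negative charge, N1 carries the positive charge, and its triple bond runs to C4, which carries one hydrogen. In both reactions C4-C7 forms and C8-C2 forms, and nothing is drawn as breaking. Each product is a neutral five-membered ring running C7, C2, C8, N1, C4, with C7-C2 now a double bond and a further double bond between N1 and C4.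

Electronic energy and the level B3LYP-D3(BJ)/def2-SVP apply to every barrier here; each structure is the one optimised in the gas phase, with the solvent model added by a single-point calculation; the two barriers have the same kind of zero: the separated molecules; no lower barrier is named where the two lie within 1.0 kcal/mol.

For the methoxymethyl member the barrier in the gas phase is 4.7 kcal/mol, for the tert-butyl member it is 7.2 kcal/mol; the methoxymethyl member's is the lower by 2.5 kcal/mol.

The barriers in a conductor-like polarizable continuum model of toluene are 5.7 kcal/mol for the methoxymethyl member and 8.6 kcal/mol for the tert-butyl member; between the two lies a gap of 2.9 kcal/mol, the methoxymethyl member being the lower.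

From the gas phase to the conductor-like model of toluene the methoxymethyl member's barrier moves by +1.0 kcal/mol and the tert-butyl member's by +1.4 kcal/mol; with its sign, as the tert-butyl member's barrier less the methoxymethyl member's, the gap reads +2.5 kcal/mol and then +2.9 kcal/mol: a move of 0.4 kcal/mol.

With 242 pairs of 245 reactions of this class counted, 1.0 kcal/mol is the median size of a barrier's move and 0.2 kcal/mol that of a gap's; eight of ten gaps move by 0.5 kcal/mol or less; where the gap is called in the gas phase, in 167 pairs, the order holds in the conductor-like model of toluene in 159, turns in none and is too close to call in 8; this pair is one of those counted.

As for a further pair of this class, what the gap is in the gas phase serves as the estimate in the conductor-like model of toluene, and eight of ten stay within 0.5 kcal/mol of that; a barrier by itself moves by 1.0 kcal/mol in the median, at least twice as far as a gap (0.2 kcal/mol); how true the continuum model is lies outside these numbers.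

For this pair the gap's move is 0.4 kcal/mol: within the 0.5 kcal/mol that covers eight cases of ten; the order of the two holds, with the methoxymethyl member the lower in the gas phase as in the conductor-like model of toluene.

How often such an estimate holds was counted on some computed cases of the class; for further cases it may hold less often.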